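In `[H]/N=[CH:2]\[CH:9](C)[C:3]#[CH:6]>>[H]/N=[CH:2]\[CH:6]=[C:3]=[CH:9]C` the groups around the reacting atoms can be read straight off the left-hand side. C9 is a saturated carbon carrying a methyl group and one hydrogen, and its other two bonds run to C2 and C3. C2 is the carbon of an imine: it bears one hydrogen and is double-bonded to a nitrogen that carries a hydrogen of its own. C3 and C6 are the two carbons of a terminal alkyne, with no hydrogen on C3 and one on C6. Steps of two public data sets, computed anew, with the same pattern of forming, breaking and order-changing bonds between the same elements make up its class.

The reactant is an open chain with no ring as drawn, and the product holds the same atoms in a new order, so this step is an isomerisation. C2-C9 breaks and C2-C6 forms: the imine carbon leaves C9 and ends up on the terminal alkyne carbon. C6-C3, a triple bond in the reactant, is a double bond in the product, and C9-C3 rises to a double bond. No hydrogen changes its atom. New in the product is an allene running over C6, C3 and C9. C6 now bears the imine carbon and its one hydrogen, C3 stands between two double bonds, and C9 keeps its methyl group and its hydrogen. At the saddle point the reacting atoms C2, C9, C3 and C6 form a ring of four atoms.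

Geometries from B3LYP-D3(BJ)/def2-SVP; on them electronic energies in the gas phase, barriers from the minimum at the reactant end of the path. This step's barrier is 73.5 kcal/mol at M06-2X/def2-TZVP and 75.9 kcal/mol at ωB97M-V/def2-TZVP: it moves by +2.4 kcal/mol. The 32 steps of its class computed alike show +1.2 kcal/mol in the median for that change, eight of ten between -1.4 kcal/mol and +1.7 kcal/mol: this step lies over the upper end of that span. Add the class's median to a barrier at M06-2X/def2-TZVP: in eight of ten or more of these steps the sum lay within 2.6 kcal/mol of the barrier at ωB97M-V/def2-TZVP; on a next step of the class allow for as much. For this step the sum is 74.7 kcal/mol and the barrier at ωB97M-V/def2-TZVP 75.9 kcal/mol: 1.2 kcal/mol apart, within the allowance; that allowance is the span's longer side: a step can lie beyond the nearer end of the span and within the allowance; with nothing added the two barriers lie 2.4 kcal/mol apart; this step is one of the 32 steps counted.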